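An amino group and a hydroxy group sit on the carbon at the centre of this reaction: `N[C:5](O)([N:7]=[C:1]=O)[CH2:4][OH:3]>>N[C:5]1(O)[C:1](=O)[NH:7]1.[O:3]=[CH2:4]`. A carbon-carbon bond forms, a hydrogen-nitrogen bond forms, a carbon-carbon bond breaks, a hydrogen-oxygen bond breaks, a carbon-oxygen single bond becomes a double bond and a carbon-nitrogen double bond becomes a single bond: this pattern the step shares with the other members of its class, steps that start from one molecule, all from a public data set, all recomputed at one level. Membership goes by the changing bonds and by which of them share an atom, not by what else the molecule bears; the largest member has 10 non-hydrogen atoms. The reactant `N[C:5](O)([CH2:4][OH:3])[N:7]=[C:1]=O` is a single open-chain molecule built round C5, a carbon with four substituents. Beside the amino and hydroxy groups, these are the isocyanate nitrogen N7 and the methylene carbon C4. The isocyanate group runs from N7 to C1, and C1 is doubly bonded both to N7 and to its own oxygen. C4 bears the hydroxy oxygen O3, and the hydrogen on O3 is H3. The hydrogen changes partners: O3-H3 breaks and N7-H3 forms. On the carbon side, C5-C4 breaks and C4-O3 rises to a double bond, and C4 and O3 end up as formaldehyde, `[CH2:4]=[O:3]`. C5-C1 forms, and N7-C1 drops to a single bond. At the saddle point the reacting atoms form a ring of six atoms: C5, C4, O3, H3, N7 and C1. The other product, `N[C:5]1(O)[NH:7][C:1]1=O`, has a new three-membered ring of C5, C1 and N7, a lactam with its carbonyl carbon C1 bonded to C5 and the former H3 now on N7. Both barriers count from the minimum at the reactant end of the path, at B3LYP-D3(BJ)/def2-SVP, with geometries and harmonic frequencies of that level, as an ideal gas at 298.15 K and 1 atm; in this class one molecule passes through the saddle point. A free energy of activation holds more than the electronic barrier: the changes in zero-point energy and thermal enthalpy, and the entropy change times minus the temperature. In free energy the barrier of this step reads 84.4 kcal/mol, in electronic energy 89.8 kcal/mol: they differ by the correction, -5.4 kcal/mol. By itself the entropy term is -0.8 kcal/mol: on one molecule's way to the saddle point, translation and nearly all rotation stay as they were. 30 steps counted for the class: a median correction of -2.8 kcal/mol, four in five between -4.2 kcal/mol and -1.8 kcal/mol; this step's correction lies under that range. On a further step of the class take 2.8 kcal/mol off the electronic barrier and keep a margin of 1.4 kcal/mol: that held in at least four of five counted steps. Checked on this step itself: 87.0 kcal/mol from the rule, 84.4 kcal/mol from the calculation, a distance of 2.6 kcal/mol, outside the margin. With the geometries unchanged, a better level, ωB97M-V/def2-TZVP, gives this step an electronic barrier of 97.4 kcal/mol.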